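Notes to self on the shift in `N/[CH:7]=[C:4](\O)[NH:5][C:2](=O)O>>[H]/[N:5]=[C:4](\O)[CH:7](N)[C:2](=O)O`, forecast against calculation.

The forecaster reasoned that one carbon, C2, changes partners over one three-atom unit. It therefore expected a single transition state with C2 bridging the two ends of that unit.

What the drawings themselves say: in the reactant `N/[CH:7]=[C:4](\O)[NH:5][C:2](=O)O` the carboxyl carbon C2 sits on N5, C4 carries a hydroxyl group, and C7 carries an amino group. In the product `[H]/[N:5]=[C:4](\O)[CH:7](N)[C:2](=O)O` C2 sits on C7. Between the two pictures C2-C7 forms and N5-C2 breaks. N5-C4 rises to a double bond, and C4-C7 drops to a single bond. The reacting atoms C7, C4, N5 and C2 make a ring of four.

On the barrier, the forecaster reasoned that C7 should be a good nucleophilic end, given the amino and hydroxyl groups on the enamine. It reasoned that C2 should be electrophilic as a carbonyl carbon, and that the carbonyl oxygen could take up density while the new bond forms. The forecaster thought that a carbonyl-like migrating centre would make the four-membered arrangement cheaper than it would be for an alkyl group. Against this, the forecaster held that the angles at C4 would be compressed and that the conjugation of N5 with C2 would have to be given up. From this balance it guessed its barrier.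

On geometry, the forecaster expected the new bond to C7 to be still long at the transition state. It expected the bond from N5 to C2 to be stretched beyond a normal single bond but not yet gone. The forecaster judged that the two sides should be neutral isomers of like stability, so it expected a central transition state.

Now the calculation, geometry ahead of energies. The saddle point has C2-C7 at 1.96 Å and N5-C2 at 1.54 Å at the transition state. For what follows, bond orders are Wiberg bond orders in the IAO basis and charges are IAO charges, at B3LYP-D3(BJ)/def2-SVP on the data set's geometries. The calculation gives a bond order of 0.46 for C2-C7 at the transition state and a bond order of 0.79 for N5-C2. The two bonds inside the three-atom unit show a bond order of 1.44 for N5-C4 and a bond order of 1.15 for C4-C7. On how far each has come: C2-C7 stands at 50% of its change in bond order, and N5-C2 stands at 31% of its change in bond order. Comparing these two shares, at the transition state, C2-C7 is further along than N5-C2. As an average, the two forming and breaking bonds have made 40% of their change in bond order on average at the transition state. The charges come out as a charge of 0.53 e on C2, a charge of -0.30 e on N5 and a charge of -0.21 e on C7.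

For the energies, the convention: the level is B3LYP-D3/TZVP in the gas phase and the energies are given in electronic energy, unless something else is named; a barrier is counted from the reactant as the data set optimised it on its own. The energies are the RGD1 data set's own, at B3LYP-D3/TZVP; the set assigned the saddle point to this reaction with a trained classifier and reports no path followed from it at a DFT level; bond orders and charges are ours, at B3LYP-D3(BJ)/def2-SVP on the data set's geometries. The calculation gives a barrier of 51.3 kcal/mol in electronic energy at B3LYP-D3/TZVP in the gas phase (above the reactant as the data set optimised it on its own). Between the two sides it gives a reaction energy of -1.4 kcal/mol in electronic energy at B3LYP-D3/TZVP in the gas phase (between the molecules of the two sides, each as the data set optimised it on its own). For the way back it gives a reverse barrier of 52.7 kcal/mol in electronic energy at B3LYP-D3/TZVP in the gas phase (above the product as the data set optimised it on its own).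

Verdicts, item by item. On one distance: the blind forecast of 2.05 Å for C2-C7 at the transition state came out 0.09 Å too long, which counts as a hit. On the other distance: the forecast of 1.85 Å for N5-C2 came out 0.31 Å too long. On the position of the saddle point: the blind forecast that the transition state would be central holds: this is a central transition state. On the height: the blind forecast of 38.0 kcal/mol for the barrier in electronic energy at B3LYP-D3/TZVP in the gas phase (above the reactant as the data set optimised it on its own) came out 13.3 kcal/mol too low.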